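`CC(=O)/[C:9](=[CH:4]/[CH:2]=[CH2:6])[CH:1]=[CH2:8]>>CC(=O)[C:9]1=[CH:1][CH2:8][CH2:6][CH:2]=[CH:4]1`

`CC(=O)c1ccc(/[C:9](=[CH:4]/[CH:2]=[CH2:6])[CH:1]=[CH2:8])cc1>>CC(=O)c1ccc([C:9]2=[CH:1][CH2:8][CH2:6][CH:2]=[CH:4]2)cc1`

Read from left to right, both reactions drawn here are of one class: each is a 6 pi electrocyclic ring closure.

Single change between the two structures: the group on C9. In the acetyl member, C9 carries an acetyl group, with its carbonyl carbon bonded straight to C9. In the 4-acetylphenyl member, C9 carries a benzene ring, and that ring has the acetyl group para to C9. The rest of the drawing is the same in both.

Each reactant is an open-chain conjugated triene. C8 is double-bonded to C1, C1 singly bonded to C9, C9 double-bonded to C4, C4 singly bonded to C2, and C2 double-bonded to C6. C6 and C8 are the two methylene ends of the chain.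

In both reactions one bond forms, C6-C8, and it closes the ring. As drawn, no atom parts from its neighbour; the double and single bonds shift along the chain. C1-C8, C4-C9 and C6-C2 each drop to a single bond. C9-C1 and C2-C4 each rise to a double bond.

The changed group sits on C9, an inner atom of the triene whose own two chain bonds change order. C9 is no end of the new bond: C1 stands between it and C8.

Each product has a six-membered ring. The products are cyclohexadienes, with the ring running C9, C1, C8, C6, C2, C4, double bonds at C9-C1 and C2-C4, and the group still on C9.

For either member a barrier is the height above the reactant at its lowest located minimum; electronic energy and the gas phase apply to every barrier here; the geometries come from B3LYP-D3(BJ)/def2-SVP for both levels; two barriers that lie 1.0 kcal/mol or less apart count as too close to call.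

At B3LYP-D3(BJ)/def2-SVP the barrier is 23.7 kcal/mol for the acetyl member and 26.6 kcal/mol for the 4-acetylphenyl member, a gap of 2.9 kcal/mol with the acetyl member as the lower.

For the acetyl member the barrier at ωB97M-V/def2-TZVP is 26.2 kcal/mol, for the 4-acetylphenyl member it is 29.2 kcal/mol; the gap is 3.0 kcal/mol, and the lower barrier is the acetyl member's.

The acetyl member's barrier moves by +2.5 kcal/mol from B3LYP-D3(BJ)/def2-SVP to ωB97M-V/def2-TZVP, the 4-acetylphenyl member's by +2.6 kcal/mol: the gap (the 4-acetylphenyl member's barrier less the acetyl member's) goes from +2.9 kcal/mol to +3.0 kcal/mol and so moves by 0.1 kcal/mol.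

Across 146 counted pairs of 97 reactions in this class, a barrier's move has a median size of 2.4 kcal/mol, a gap's move one of 0.6 kcal/mol, and eight of ten gaps move by no more than 1.2 kcal/mol; the order that is called at B3LYP-D3(BJ)/def2-SVP, in 92 pairs, stands at ωB97M-V/def2-TZVP in 54, is turned round in none and is too close to call in 38; this pair is among those counted.

Turning to a further pair of the class, the gap at ωB97M-V/def2-TZVP is usually found within 1.2 kcal/mol of the gap at B3LYP-D3(BJ)/def2-SVP; a single barrier is another matter: its median move, 2.4 kcal/mol, is at least twice the gap's, 0.6 kcal/mol; none of these numbers says how accurate either level is.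

The gap of this pair moves by 0.1 kcal/mol, which lies within the 1.2 kcal/mol that covers eight cases of ten; and the order stands: the lower barrier is the acetyl member's at B3LYP-D3(BJ)/def2-SVP and at ωB97M-V/def2-TZVP.

How often such an estimate holds was counted on some computed cases of the class; for further cases it may hold less often.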